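`CC[N:2]=[N+:5]=[N-:9].Fc1cc(F)cc(C[C:6]#[CH:1])c1`

How high is the barrier of the step below, and which numbers can be called its barrier?

N2 of the azide carries an ethyl group, N5 the formal positive charge and N9 the formal negative charge. C1 is the alkyne end with its hydrogen, and C6 carries a methylene linked to a difluorophenyl ring. The step as drawn is `CC[N:2]=[N+:5]=[N-:9].Fc1cc(F)cc(C[C:6]#[CH:1])c1>>CC[n:2]1[n:5][n:9][cH:1][c:6]1Cc1cc(F)cc(F)c1`. The step drawn here, read from left to right, is a 1,3-dipolar cycloaddition of an azide to an alkyne. Bonds N2-C6 and N9-C1 form. The product has a five-membered ring with the ethyl group on N2 and the methylene arm on C6, next to each other.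

The forecaster reasoned that both partners were poorly activated. The forecaster thought that the methylene insulated the difluorophenyl ring from the triple bond. It expected the neighbouring ethyl and methylene arms to raise the barrier a little. The forecaster expected a large release of energy because two pi bonds would give way to two sigma bonds in a new aromatic ring.

Here the level is ωB97M-V/def2-TZVP//B3LYP-D3(BJ)/def2-SVP in the gas phase, energies are told in electronic energy and a barrier is measured from the separated molecules, save where something else is named. The calculation gives a 17.5 kcal/mol barrier in electronic energy above the separated molecules at ωB97M-V/def2-TZVP//B3LYP-D3(BJ)/def2-SVP in the gas phase. The blind forecast of 27.0 kcal/mol for the barrier in electronic energy above the separated molecules at ωB97M-V/def2-TZVP//B3LYP-D3(BJ)/def2-SVP in the gas phase lies 9.5 kcal/mol over the calculated value.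

Zero-point energy comes next, with an 18.4 kcal/mol barrier in electronic energy with zero-point energy above the separated molecules at ωB97M-V/def2-TZVP//B3LYP-D3(BJ)/def2-SVP in the gas phase. Enthalpy brings a 17.9 kcal/mol barrier in enthalpy above the separated molecules at ωB97M-V/def2-TZVP//B3LYP-D3(BJ)/def2-SVP in the gas phase. The free energy of activation is the free-energy difference between the transition state and the reactants, the quantity that enters the rate constant. Its harmonic value appears as a 31.3 kcal/mol barrier in free energy (harmonic, 1 atm) above the separated molecules at ωB97M-V/def2-TZVP//B3LYP-D3(BJ)/def2-SVP in the gas phase. Treating the low modes after Grimme yields a 32.2 kcal/mol barrier in free energy (low modes after Grimme, 1 atm) above the separated molecules at ωB97M-V/def2-TZVP//B3LYP-D3(BJ)/def2-SVP in the gas phase. The other standard state brings a 29.4 kcal/mol barrier in free energy (harmonic, 1 M) above the separated molecules at ωB97M-V/def2-TZVP//B3LYP-D3(BJ)/def2-SVP in the gas phase and a 30.3 kcal/mol barrier in free energy (low modes after Grimme, 1 M) above the separated molecules at ωB97M-V/def2-TZVP//B3LYP-D3(BJ)/def2-SVP in the gas phase.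

Now the method changes: keeping the structures of the saddle point and of the minima on both sides as B3LYP-D3(BJ)/def2-SVP gave them, the barrier in electronic energy above the separated molecules in the gas phase is 11.2 kcal/mol at B3LYP-D3(BJ)/def2-SVP, 10.1 kcal/mol at B3LYP-D3(BJ)/6-31G(d), 11.1 kcal/mol at PBE0-D3(BJ)/def2-SVP, 16.4 kcal/mol at ωB97X-D/6-311+G(d,p) and 17.5 kcal/mol at ωB97M-V/def2-TZVP. Taken one at a time, set against B3LYP-D3(BJ)/def2-SVP, B3LYP-D3(BJ)/6-31G(d)//B3LYP-D3(BJ)/def2-SVP lowers the barrier, counted from the separated molecules, by 1.1 kcal/mol; both barriers are in electronic energy in the gas phase. Next, set against B3LYP-D3(BJ)/def2-SVP, PBE0-D3(BJ)/def2-SVP//B3LYP-D3(BJ)/def2-SVP moves the barrier, counted from the separated molecules, by 0.1 kcal/mol: the two values count as about the same; both barriers are in electronic energy in the gas phase. Last among these, set against B3LYP-D3(BJ)/def2-SVP, ωB97X-D/6-311+G(d,p)//B3LYP-D3(BJ)/def2-SVP raises the barrier, counted from the separated molecules, by 5.2 kcal/mol; both barriers are in electronic energy in the gas phase.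

Solvent comes at the end of the list. For acetonitrile, the barrier, counted from the separated molecules, rises by 2.0 kcal/mol on the way from the gas phase into a conductor-like polarizable continuum model of acetonitrile, at B3LYP-D3(BJ)/def2-SVP, in electronic energy. With the second acetonitrile model, the barrier, counted from the separated molecules, rises by 1.3 kcal/mol on the way from the gas phase into the SMD (solvation model based on density) continuum model of acetonitrile, at B3LYP-D3(BJ)/def2-SVP, in electronic energy. For toluene, the barrier, counted from the separated molecules, rises by 1.2 kcal/mol on the way from the gas phase into a conductor-like polarizable continuum model of toluene, at B3LYP-D3(BJ)/def2-SVP, in electronic energy. With the second toluene model, the barrier, counted from the separated molecules, moves by 0.6 kcal/mol on the way from the gas phase into the SMD (solvation model based on density) continuum model of toluene, at B3LYP-D3(BJ)/def2-SVP, in electronic energy: the two values count as about the same.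

The path ends with a reaction energy of -70.7 kcal/mol in electronic energy between the minima at the two ends of the path at ωB97M-V/def2-TZVP//B3LYP-D3(BJ)/def2-SVP in the gas phase. The optimising level gives a reaction energy of -69.6 kcal/mol in electronic energy between the minima at the two ends of the path at B3LYP-D3(BJ)/def2-SVP in the gas phase. The separated sides have a reaction energy of -76.9 kcal/mol in electronic energy between the separate, relaxed molecules of the two sides at ωB97M-V/def2-TZVP//B3LYP-D3(BJ)/def2-SVP in the gas phase. The blind forecast of -56.0 kcal/mol for the reaction energy in electronic energy between the separate, relaxed molecules of the two sides at ωB97M-V/def2-TZVP//B3LYP-D3(BJ)/def2-SVP in the gas phase lies 20.9 kcal/mol over the calculated value.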